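Question: for the step `c1ccc([N-:9][N+:1]#[CH:2])cc1.c1csc([CH:4]=[O:8])c1>>c1ccc([N:9]2[N:1]=[CH:2][O:8][C@H:4]2c2cccs2)cc1`, which bonds change, and how does this step stand within its class?

Two bonds have to be made, C2-O8 and N9-C4, and none has to be broken outright: O8-C4 drops to a single bond, while C2-N1 is triple on the left side and double on the right.

As drawn, from left to right, this step is a 1,3-dipolar cycloaddition of a nitrile imine to a carbonyl group.

The left side holds two separate molecules. One is the nitrile imine, an open chain of three heavy atoms, C2, N1 and N9. Its terminal carbon C2 bears one hydrogen, N1 in the middle carries the formal positive charge, and N9 carries the formal negative charge and a phenyl ring. The other molecule is an aldehyde on a thiophene ring: the carbonyl carbon C4 bears one hydrogen, is double-bonded to O8, and is joined to the ring carbon next to sulfur. The right side is a single neutral molecule built on a new five-membered ring that runs N9, N1, C2, O8, C4 and back to N9. In this ring C2 is bonded to N1, O8 and one hydrogen, and N1 has its double bond to C2 and a single bond to N9, which bears the phenyl ring. C4 has four different neighbours on this side, namely hydrogen, O8, N9 and the thiophene ring, and the drawing gives it one definite configuration. The formal charges of N1 and N9 are absent from the product as drawn.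

The comparison is of electronic energies in the gas phase; each reaction energy is taken between the separate, relaxed molecules of the two sides; one set of geometries, optimised at B3LYP-D3(BJ)/def2-SVP, serves both levels.

For this step the calculation gives a reaction energy of -47.0 kcal/mol at B3LYP-D3(BJ)/def2-SVP and of -40.9 kcal/mol at B3LYP-D3(BJ)/def2-TZVP: the reaction energy shifts by +6.1 kcal/mol.

In this class, with 67 steps counted, the median shift is +6.4 kcal/mol and eight of ten fall between +5.2 kcal/mol and +7.9 kcal/mol; this step is among those counted and lies inside that span.

As to a further step of the class, its reaction energy at B3LYP-D3(BJ)/def2-SVP plus 6.4 kcal/mol stands for the one at B3LYP-D3(BJ)/def2-TZVP, allowing 1.5 kcal/mol, as far as that span reaches from the median; such a margin covers the move from one level to the other and says nothing of the error left at the second.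

Applied to this step, the rule turns -47.0 kcal/mol into -40.6 kcal/mol (plus 6.4 kcal/mol), where B3LYP-D3(BJ)/def2-TZVP gives -40.9 kcal/mol, a gap of 0.3 kcal/mol, inside the margin. This step's reaction energy is better taken from ωB97M-V/def2-TZVP, which on the same geometries gives -53.7 kcal/mol.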